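Notes to self on this one. Reactant end of the path: azide and alkyne as drawn, each with all its bonds intact and no bond between the two molecules. The labelled reaction is `C=C[N:2]=[N+:6]=[N-:9].CC(=O)OCC[C:3]#[CH:8]>>C=C[n:2]1[n:6][n:9][c:3](CCOC(C)=O)[cH:8]1`. As drawn, from left to right, this step is a 1,3-dipolar cycloaddition of an azide to an alkyne.

Take the azide, `C=C[N:2]=[N+:6]=[N-:9]`. It holds a chain of three nitrogens, N2, N6 and N9. N2 carries the vinyl group, N6 in the middle has the formal plus charge, and N9 at the tip has the formal minus charge. N6-N9 is drawn as a double bond. Now the alkyne, `[CH:8]#[C:3]CCOC(C)=O`. C8 is the terminal carbon and carries a hydrogen. C3 carries the side chain, two methylene groups leading to the oxygen of the ester group. C8-C3 is drawn as the triple bond. Neither the side chain nor the vinyl group has a bond that changes in the drawing.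

Two bonds form: N2-C8 joins the nitrogen with the vinyl group to the terminal carbon, and N9-C3 joins the tip of the azide to the carbon with the side chain. Read around the drawn ring, the atoms run N2, N6, N9, C3, C8 and back to N2. The product as drawn has a five-membered ring of three nitrogens and two carbons, with the vinyl group on one nitrogen, the side chain on one carbon and a single hydrogen on the ring.

Ground rules for the numbers: barriers are counted from the complex of the two partners; unless something else is named they are given in electronic energy, in the gas phase, at B3LYP-D3(BJ)/def2-SVP. For the bonds, charges are IAO charges and bond orders are Wiberg bond orders in the IAO basis.

Now walk along the path and watch N2-C8 and N9-C3: once 4% of the stretch of the path in which the bonds change lies behind, the electronic energy at B3LYP-D3(BJ)/def2-SVP in the gas phase has come to 15.6 kcal/mol above the complex of the two partners; N2-C8 measures 2.43 Å (bond order 0.08), N9-C3 measures 2.51 Å (0.07).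

Where does the transition state lie? The transition state is reached at 31% of the stretch of the path in which the bonds change. The same two bonds at that place: once 31% of the stretch of the path in which the bonds change lies behind, the electronic energy at B3LYP-D3(BJ)/def2-SVP in the gas phase has come to 21.7 kcal/mol above the complex of the two partners; N2-C8 measures 2.19 Å (bond order 0.28), N9-C3 measures 2.16 Å (0.30).

How high is the barrier? The calculation gives a barrier in electronic energy above the complex of the two partners at B3LYP-D3(BJ)/def2-SVP in the gas phase that comes to 21.7 kcal/mol. Beside it stands a barrier in electronic energy above the complex of the two partners at ωB97M-V/def2-TZVP//B3LYP-D3(BJ)/def2-SVP in the gas phase that comes to 25.1 kcal/mol.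

How far have the bond changes come at the transition state? Judged by how far the bond changes have come at the transition state, 23% on average (under 40% early, over 60% late), the transition state is early; the per cent of the stretch says where it lies on the way, which is another measure. The path has a single stage.

From the point at 31% of the stretch of the path in which the bonds change the energy has 85.7 kcal/mol yet to fall to the minimum at the product end of the path. Next comes a reaction energy of -64.0 kcal/mol in electronic energy between the minima at the two ends of the path at B3LYP-D3(BJ)/def2-SVP in the gas phase.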